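The structures come first: `Cl[C:3]([CH:8]=[C:5]=[O:7])=[O:6].C[Si](C)(C)[C:9]#[CH:4]>>C[Si](C)(C)[c:9]1[o:6][c:3](Cl)[cH:8][c:5](=[O:7])[cH:4]1`.

The forecaster reasoned that the central ketene carbon C5 would be the most electrophilic site in view. It reasoned that the chloroformyl group should drain further electron density through C8. The terminal alkyne carbon C4 was expected to be the nucleophilic end, on the mistaken premise that the silyl group on C9 should stabilise positive charge on the carbon attached to silicon; a silyl group chiefly stabilises positive charge on the beta carbon, here C4. The forecaster concluded that C5-C4 should lead the way, while O6-C9 should close only once considerable charge had developed. At the transition state O6-C9 should still be long, while C5-C4 should be partly formed.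

How much would all this cost? The forecaster argued that alkynes should be reluctant cycloaddition partners. It thought the loss of triple-bond stabilisation would cost energy, and it judged the silyl alkyne only weakly activated. The barrier above the prereactive complex was thought to carry these costs.

Where on the path should the saddle point lie? Because both forming bonds should stay long and both molecules should be only partly distorted, the transition state was expected to sit on the early side.

The step drawn here, read from left to right, is a [4+2] cycloaddition of an alpha-oxoketene with an alkyne to a 4H-pyran-4-one.

Partner A is `[O:7]=[C:5]=[CH:8][C:3](=[O:6])Cl`, which bears C3, C5, O6, O7 and C8, and partner B is `[CH:4]#[C:9][Si](C)(C)C`, which bears C4 and C9. In the drawing, C3 carries the chlorine and is joined to O6 by a double bond, C8 links C3 to C5, and C5 holds O7. On the alkyne, C9 bears the trimethylsilyl group and C4 bears hydrogen. Two bonds form, O6-C9 and C5-C4. O6 ends up in the ring between C3 and C9, and O7 stays outside it on C5. The drawn product carries a six-membered ring.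

How far apart do the reacting atoms stay at the saddle point? The calculation finds one with a single imaginary frequency of 361i cm-1, and the path has a single stage. Start with the bond to oxygen. The product end has O6-C9 measuring 1.38 Å at the product end of the path, and the optimised saddle point has O6-C9 measuring 2.46 Å at the transition state. The forecast of 2.65 Å for O6-C9 came out 0.19 Å too long.

Then comes the bond between the two carbons. The path ends with C5-C4 measuring 1.47 Å at the product end of the path, and the saddle point has C5-C4 measuring 1.88 Å at the transition state. The forecast of 2.05 Å for C5-C4 came out 0.17 Å too long.

What is the state of the bonds there? For this question, by bond order is meant the Wiberg bond order in the IAO basis, by charge the IAO charge, at B3LYP-D3(BJ)/def2-SVP. The computed structure has an O6-C9 bond order of 0.09 at the transition state and a C5-C4 bond order of 0.48. O6-C9 stands at 9% of its change in bond order, and C5-C4 stands at 45% of its change in bond order. The two forming bonds have made 27% of their change in bond order on average, with a synchronicity of 0.33 at the transition state. The blind forecast that the transition state would be early holds: the transition state is early.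

Which of the new bonds moves in front? Along the path O6-C9 lags behind C5-C4. O6-C9 makes up 10% of the stretching of the two forming bonds in the imaginary mode, and C5-C4 makes up 90% of the stretching of the two forming bonds in the imaginary mode. Among the bonds already drawn, the saddle point has a C3-C8 bond order of 1.25 at the transition state, a C8-C5 bond order of 1.38 and an O6-C3 bond order of 1.69.

What passes between the two molecules? Partner A has taken up 0.28 e of charge at the transition state, and partner B has given up 0.28 e of charge at the transition state. The frontier orbitals come as a pair of gaps: the gap from the HOMO of partner A to the LUMO of partner B at B3LYP-D3(BJ)/def2-SVP, 8.4 eV, is larger than the gap from the HOMO of partner B to the LUMO of partner A at B3LYP-D3(BJ)/def2-SVP, 5.1 eV.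

What does the climb cost? Energies now enter: unless something else is named, an energy here is an electronic energy at ωB97M-V/def2-TZVP on geometries from B3LYP-D3(BJ)/def2-SVP in the gas phase, and a barrier is counted from the complex of the two partners. For the two partners in their saddle-point shapes, the electronic distortion energy of partner A at B3LYP-D3(BJ)/def2-SVP in the gas phase, 24.0 kcal/mol, is larger than that of partner B, 10.0 kcal/mol. Next comes an electronic interaction energy of -22.3 kcal/mol between the two distorted partners at the transition state at B3LYP-D3(BJ)/def2-SVP in the gas phase. Over the whole path the calculation gives a -35.0 kcal/mol reaction energy in electronic energy between the minima at the two ends of the path at ωB97M-V/def2-TZVP//B3LYP-D3(BJ)/def2-SVP in the gas phase.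

How high is the barrier itself? Keeping the structures of the saddle point and of the minima on both sides as B3LYP-D3(BJ)/def2-SVP gave them, the barrier in electronic energy above the complex of the two partners in the gas phase is 18.1 kcal/mol at B3LYP-D3(BJ)/def2-SVP, 16.8 kcal/mol at B3LYP/6-31G(d), 24.8 kcal/mol at M06-2X/def2-TZVP, 23.5 kcal/mol at ωB97X-D/6-311+G(d,p) and 24.7 kcal/mol at ωB97M-V/def2-TZVP. The blind forecast of 22.0 kcal/mol for the barrier in electronic energy above the complex of the two partners at ωB97M-V/def2-TZVP//B3LYP-D3(BJ)/def2-SVP in the gas phase came out 2.7 kcal/mol too low.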